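In the drawn reaction `[CH:1]#[N+:2][NH-:5].CCC(=O)[C:3](C)=[CH2:4]>>CCC(=O)[C@@:3]1(C)[CH:1]=[N:2][NH:5][CH2:4]1`, C3 of the alkene carries a methyl group and the carbonyl group of an ethyl ketone, and C4 is a methylene end with two hydrogens. On the other partner, C1 bears one hydrogen and N5 bears one hydrogen and the formal negative charge, and N2, set between them, bears the formal positive charge. Two bonds form: C1-C3 and N5-C4. C3-C4 drops to a single bond, and C1-N2, drawn triple on the left, is drawn double on the right. C3, C1, N2, N5 and C4 are then linked in sequence and back to C3, so the product holds a ring of five atoms, with the methyl group and the ketone group both on C3.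

The step drawn here, read from left to right, is a 1,3-dipolar cycloaddition of a nitrile imine to an alkene.

At the saddle point the reacting atoms form a ring of five atoms, and the carbonyl group on C3 is s-cis, with its oxygen on the same side of its bond to C3 as the double bond C3-C4. The saddle point and the minima on both sides were optimised at B3LYP-D3(BJ)/def2-SVP. How high is the barrier at that level, and what number does each other level give for this one saddle point? What reaction energy goes with each level?

Here the level is B3LYP-D3(BJ)/def2-SVP in the gas phase, energies are told in electronic energy and a barrier is measured from the separated molecules, save where something else is named. In the calculation the step has a 3.4 kcal/mol barrier at B3LYP-D3(BJ)/def2-SVP in the gas phase, in electronic energy, above the separated molecules. Three further levels stand beside it, each a single point: first the same basis set with the dispersion term left off, then the same dispersion-corrected functional with another basis set, then another functional with another basis set. The first single point yields a 10.3 kcal/mol barrier at B3LYP/def2-SVP//B3LYP-D3(BJ)/def2-SVP in the gas phase, in electronic energy, above the separated molecules. The second brings a 2.5 kcal/mol barrier at B3LYP-D3(BJ)/6-31G(d)//B3LYP-D3(BJ)/def2-SVP in the gas phase, in electronic energy, above the separated molecules. The third comes to a 6.0 kcal/mol barrier at M06-2X/6-311+G(d,p)//B3LYP-D3(BJ)/def2-SVP in the gas phase, in electronic energy, above the separated molecules.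

Now the reaction energies, in the same sequence of levels. The step starts from a reaction energy of -59.2 kcal/mol at B3LYP-D3(BJ)/def2-SVP in the gas phase, in electronic energy, between the separate, relaxed molecules of the two sides. The first single point yields a reaction energy of -52.4 kcal/mol at B3LYP/def2-SVP//B3LYP-D3(BJ)/def2-SVP in the gas phase, in electronic energy, between the separate, relaxed molecules of the two sides. The second brings a reaction energy of -60.4 kcal/mol at B3LYP-D3(BJ)/6-31G(d)//B3LYP-D3(BJ)/def2-SVP in the gas phase, in electronic energy, between the separate, relaxed molecules of the two sides. The third comes to a reaction energy of -64.9 kcal/mol at M06-2X/6-311+G(d,p)//B3LYP-D3(BJ)/def2-SVP in the gas phase, in electronic energy, between the separate, relaxed molecules of the two sides.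

What separates each barrier from that of the geometry's own level? For the dispersion term, at B3LYP-D3(BJ)/def2-SVP, in electronic energy, the D3(BJ) dispersion term lowers the barrier, counted from the separated molecules, by 6.9 kcal/mol. For the second single point, going from B3LYP-D3(BJ)/def2-SVP to B3LYP-D3(BJ)/6-31G(d)//B3LYP-D3(BJ)/def2-SVP, in electronic energy in the gas phase, moves the barrier, counted from the separated molecules, by 0.9 kcal/mol: the two values count as about the same. For the third, going from B3LYP-D3(BJ)/def2-SVP to M06-2X/6-311+G(d,p)//B3LYP-D3(BJ)/def2-SVP, in electronic energy in the gas phase, raises the barrier, counted from the separated molecules, by 2.6 kcal/mol.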